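`CO[c:9]1[cH:2][cH:5]o[cH:1]1.C[CH:7]=[O:8]>>CO[C:9]1=[CH:2][C@H:5]2O[C@@H:1]1[C@@H:7](C)[O:8]2`

`CO[c:9]1[cH:2][cH:5]o[cH:1]1.COC(=O)[CH:7]=[O:8]>>COC(=O)[C@H:7]1[C@@H:1]2O[C@@H:5]([CH:2]=[C:9]2OC)[O:8]1`

The two reactions drawn here belong to one class: read from left to right, each is a hetero-Diels-Alder reaction of a diene with a heterodienophile.

Single change to keep in view: the group on C7, methyl in the methyl member, methoxycarbonyl in the methoxycarbonyl member. Everything else in the two drawings is identical. The diene in both is a furan: ring atoms C1, C9, C2, C5 and an unlabelled ring oxygen bonded to C1 and C5, with a methoxy group on C9. The heterodienophile is an aldehyde, acetaldehyde in the methyl member and methyl glyoxylate in the methoxycarbonyl member. Its carbon C7 carries a hydrogen, a double bond to O8 and the changed group. C7 is itself a reacting atom: the group sits directly on an atom that gains a bond. In both members two bonds form, C1-C7 and C5-O8, and no bond breaks. Of the bonds already there, C9-C2 rises to a double bond, while C1-C9, C2-C5 and C7-O8 each drop to a single bond. Each product is bicyclic, with C1 and C5 as bridgeheads and three bridges between them: the furan oxygen, C9-C2 and C7-O8. The new six-membered ring runs C1, C9, C2, C5, O8, C7. The methoxy group stays on C9, and C5 now carries two oxygens.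

Which barrier is the lower is said only for gaps over 1.0 kcal/mol; the geometries come from B3LYP-D3(BJ)/def2-SVP for both kinds of energy, the harmonic frequencies from the same level; both members' barriers are counted from the separated molecules; all barriers here come from one level, B3LYP-D3(BJ)/def2-SVP, in the gas phase; 298.15 K and 1 atm, ideal gas, are the conditions of the free energies; the free energy, unlike the electronic energy, counts that two separate molecules give up free motion to reach one saddle point.

The methyl member's barrier stands at 19.2 kcal/mol and the methoxycarbonyl member's at 7.8 kcal/mol in electronic energy; the gap is 11.4 kcal/mol, and the lower barrier is the methoxycarbonyl member's.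

For the methyl member the barrier in free energy is 34.5 kcal/mol, for the methoxycarbonyl member it is 23.6 kcal/mol: the two lie 10.9 kcal/mol apart, and the methoxycarbonyl member has the lower barrier.

Going from electronic energy to free energy, the barrier of the methyl member moves by +15.3 kcal/mol, that of the methoxycarbonyl member by +15.8 kcal/mol; the gap between the two, counted as the methoxycarbonyl member's barrier less the methyl member's, changes from -11.4 kcal/mol to -10.9 kcal/mol, by 0.5 kcal/mol.

Among 509 counted pairs that 516 reactions of the class form, the same change of the kind of energy moves a barrier by 15.2 kcal/mol in the median and a pair's gap by 0.4 kcal/mol, sizes without sign; eight of ten gaps move by 0.7 kcal/mol or less; counted over the 357 pairs whose gap is called in electronic energy: the same order in free energy in 325, the other order in none, too close to call in 32; this pair is one of those counted.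

Where a further pair of the class comes in, the gap in electronic energy stands for the gap in free energy, give or take 0.7 kcal/mol in eight cases of ten; the barriers themselves move at least twice as far: 15.2 kcal/mol in the median against 0.4 kcal/mol; what is counted is what the change of the kind of energy does to a pair's gap, not the error of the harmonic treatment.

The gap of this pair moves by 0.5 kcal/mol, which lies within the 0.7 kcal/mol that covers eight cases of ten; and the order stands: the lower barrier is the methoxycarbonyl member's in electronic energy and in free energy.

How often such an estimate holds was counted on some computed cases of the class; for further cases it may hold less often.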